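Bonds to make and break in `Fc1ccccc1[C:1]#[CH:4].C1CO[BH:7]O1>>Fc1ccccc1[C:1](=[CH2:4])[B:7]1OCCO1`: C1-B7 and C4-H7 form, B7-H7 breaks. C1-C4 is drawn triple on the left and double on the right. C1 carries the fluorinated benzene ring and C4 is the terminal carbon; in the product, B7 stands on C1 and the former H7 stands on C4. The boron partner is a five-membered ring with two oxygens. The step drawn here, read from left to right, is a hydroboration of an alkyne by a free monomeric borane, boron and hydrogen adding to one side over four centres.

Open questions for my later self: how high is the saddle point, and when I write "the barrier", which number do I mean? Which kind of energy, and counted from where?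

To fix the convention for these notes: unless the sentence names something else, read every energy as electronic energy at ωB97M-V/def2-TZVP on geometries from B3LYP-D3(BJ)/def2-SVP in the gas phase and every barrier as measured from the separated molecules. The starting value is a barrier that comes to 33.6 kcal/mol in electronic energy above the separated molecules at ωB97M-V/def2-TZVP//B3LYP-D3(BJ)/def2-SVP in the gas phase.

Now I walk through the kinds of energy, one at a time. Zero-point energy comes in next, and the saddle point then stands at a barrier that comes to 33.7 kcal/mol in electronic energy with zero-point energy above the separated molecules at ωB97M-V/def2-TZVP//B3LYP-D3(BJ)/def2-SVP in the gas phase. Enthalpy is the next kind, and here the step has a barrier that comes to 33.2 kcal/mol in enthalpy above the separated molecules at ωB97M-V/def2-TZVP//B3LYP-D3(BJ)/def2-SVP in the gas phase. Free energy follows, with a barrier that comes to 46.1 kcal/mol in free energy (harmonic, 1 atm) above the separated molecules at ωB97M-V/def2-TZVP//B3LYP-D3(BJ)/def2-SVP in the gas phase.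

A note on the low modes, so I remember what the label covers: in Grimme's treatment each vibration's entropy lies between that of a harmonic oscillator and that of a free rotor, the softer the vibration the closer to the rotor, while zero-point energy and enthalpy stay harmonic. With this treatment the step has a barrier that comes to 46.7 kcal/mol in free energy (low modes after Grimme, 1 atm) above the separated molecules at ωB97M-V/def2-TZVP//B3LYP-D3(BJ)/def2-SVP in the gas phase.

What happens when the standard state changes? The harmonic treatment gives a barrier that comes to 44.2 kcal/mol in free energy (harmonic, 1 M) above the separated molecules at ωB97M-V/def2-TZVP//B3LYP-D3(BJ)/def2-SVP in the gas phase. Grimme's treatment of the low modes gives a barrier that comes to 44.8 kcal/mol in free energy (low modes after Grimme, 1 M) above the separated molecules at ωB97M-V/def2-TZVP//B3LYP-D3(BJ)/def2-SVP in the gas phase.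

Next, the starting point of the count. Counted from the complex, the step has a barrier that comes to 39.3 kcal/mol in electronic energy above the complex of the two partners at ωB97M-V/def2-TZVP//B3LYP-D3(BJ)/def2-SVP in the gas phase. The same zero in free energy gives a barrier that comes to 40.5 kcal/mol in free energy (harmonic, 1 M) above the complex of the two partners at ωB97M-V/def2-TZVP//B3LYP-D3(BJ)/def2-SVP in the gas phase.

How far apart do the two zeros lie? Counted from the complex of the two partners the barrier in electronic energy at B3LYP-D3(BJ)/def2-SVP in the gas phase is 7.5 kcal/mol higher than counted from the separated molecules. Keep basis-set superposition in mind: with a double-zeta basis, partners that sit close use each other's basis functions, so the complex and the saddle point both come out a few kcal/mol too low relative to the separated molecules.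

Where does the step lead? The path shows a reaction energy that comes to -43.4 kcal/mol in electronic energy between the minima at the two ends of the path at B3LYP-D3(BJ)/def2-SVP in the gas phase. The path also shows a reaction energy that comes to -42.0 kcal/mol in electronic energy between the minima at the two ends of the path at ωB97M-V/def2-TZVP//B3LYP-D3(BJ)/def2-SVP in the gas phase.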